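What sits on the reacting atoms as drawn in `C=C[C:1]#[N+:8][O-:9].C1C[C:2](=[O:4])C1>>C=C[C:1]1=[N:8][O:9][C:2]2(CCC2)[O:4]1`? C1 carries a vinyl group, and C2 carries two methylene groups. As drawn, from left to right, this step is a 1,3-dipolar cycloaddition of a nitrile oxide to a carbonyl group.

What are the two molecules? On the left stands `C=C[C:1]#[N+:8][O-:9]`, a nitrile oxide: C1 is triply bonded to N8, N8 carries a formal positive charge, and O9 on N8 carries a formal negative charge. On the right stands `[O:4]=[C:2]1CCC1`, cyclobutanone, a four-membered ring whose carbonyl group is C2 doubly bonded to O4.

Which bonds change? Two bonds form, C1-O4 and O9-C2. The carbonyl bond O4-C2 drops to a single bond, and C1-N8 drops to a double bond. What is new in the product, `C=C[C:1]1=[N:8][O:9][C:2]2(CCC2)[O:4]1`? A new ring closes through C1, N8, O9, C2 and O4, and the formal charges are gone. C2 now bears both O4 and O9 and belongs to two rings, the new one and the four-membered one. C1 now bears O4 beside its double bond to N8.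

Measured from the separated molecules, the two barriers share one level, B3LYP-D3(BJ)/def2-SVP, which also gave geometries and harmonic frequencies; each gas counts as ideal, 1 atm, 298.15 K; in this class two molecules meet at the saddle point. Three terms lead from the electronic barrier to the free energy of activation: zero-point energy, thermal enthalpy, and minus the temperature times the entropy, each as a change. In electronic energy the barrier is 9.9 kcal/mol, in free energy 24.1 kcal/mol: this step's correction comes to +14.2 kcal/mol. At the saddle point the two partners travel and tumble as one body; the free motion that is lost shows in the entropy term, +13.8 kcal/mol by itself. Four in five of 69 counted steps of the class show a correction from +12.7 kcal/mol to +14.7 kcal/mol, median +13.7 kcal/mol; this step's correction lies inside that range. With 13.7 kcal/mol added, the electronic barrier met the barrier in free energy within 1.0 kcal/mol in at least four of five counted steps; the same serves for a further step of the class. The rule's answer for this step is 23.6 kcal/mol, the calculated barrier 24.1 kcal/mol; they part by 0.5 kcal/mol: inside the margin.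

How often such an estimate holds was counted on some computed cases of the class; for further cases it may hold less often.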